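The forecaster saw the structures, the bonds that change, the level, the medium and the question asked, and it saw no number of the calculation. The step before it was `COC(=O)C[S:2]C.C[C:7](=[O:8])[O:4][OH:5]>>COC(=O)C[S@:2](C)=[O:5].C[C:7]([OH:8])=[O:4]`. The step drawn here, read from left to right, is an oxidation of a sulfide or thiophene at sulfur by a peracid. The barrier is computed for the neutral sulfide and the neutral peracid in the gas phase, so it gives no rate, and this step alone does not show how a sulfide compares with its sulfoxide. Partner A is `COC(=O)C[S:2]C`, which bears S2, and partner B is `C[C:7](=[O:8])[O:4][OH:5]`, which bears O4, O5, H5, C7 and O8.

The drawing can be read atom by atom. In partner A, S2 carries a methyl group and a methylene group, and that methylene leads on to the ester group. In partner B, O5 is the terminal oxygen of the peroxide unit, bonded to H5 and to O4, while O4 is joined to C7, which also carries O8 and a methyl group. Two bonds form, S2-O5 and H5-O8, and two break, O5-H5 and O5-O4. On the right-hand side of the drawing, O4-C7 rises to a double bond and C7-O8 drops to a single bond.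

The forecaster reasoned that S2 would use its lone pairs to attack O5 along the axis of the weak O5-O4 bond. It thought that the ester group would draw on the sigma framework and make the sulfur a slightly poorer nucleophile than that of a plain dialkyl sulfide. That should raise the barrier a little. The forecaster argued that no solvation would stabilize the charge separation at sulfur and at the departing oxygen, and that this should also keep the barrier up. For the geometry, O5-O4 was expected to be clearly stretched from a normal single bond. S2-O5 was expected to be still long, well beyond its final double-bond length but within bonding range. The forecaster pictured the breaking bond and the forming bond as partly changed to a like degree, and it expected the proton to be only starting to move. The forecaster concluded that the transition state would be central.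

Now the energies. Unless the sentence names something else, read every energy as electronic energy at PBE0-D3(BJ)/def2-SVP on geometries from B3LYP-D3(BJ)/def2-SVP in the gas phase and every barrier as measured from the separated molecules. Over the whole step the calculation gives a reaction energy of -31.1 kcal/mol in electronic energy between the separate, relaxed molecules of the two sides at PBE0-D3(BJ)/def2-SVP//B3LYP-D3(BJ)/def2-SVP in the gas phase. For the climb there is first a barrier that comes to 2.7 kcal/mol in electronic energy above the separated molecules at B3LYP-D3(BJ)/def2-SVP in the gas phase. Next comes a barrier that comes to 7.2 kcal/mol in electronic energy above the separated molecules at PBE0-D3(BJ)/def2-SVP//B3LYP-D3(BJ)/def2-SVP in the gas phase. The blind forecast of 14.0 kcal/mol for the barrier in electronic energy above the separated molecules at PBE0-D3(BJ)/def2-SVP//B3LYP-D3(BJ)/def2-SVP in the gas phase lies 6.8 kcal/mol over the calculated value.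

The next question is what each partner contributes at the saddle point. The electronic distortion energy of partner B at B3LYP-D3(BJ)/def2-SVP in the gas phase, 27.7 kcal/mol, is larger than that of partner A, 0.9 kcal/mol. Between the two partners in those shapes stands an electronic interaction energy of -25.8 kcal/mol between the two distorted partners at the transition state at B3LYP-D3(BJ)/def2-SVP in the gas phase. The frontier orbitals of the separate molecules come next, and they describe the two possible directions of electron flow. The gap from the HOMO of partner A to the LUMO of partner B at B3LYP-D3(BJ)/def2-SVP, 5.8 eV, is smaller than the gap from the HOMO of partner B to the LUMO of partner A at B3LYP-D3(BJ)/def2-SVP, 7.5 eV.

The question of where the electrons have gone needs a definition. The charges are IAO charges and the bond orders are of Wiberg's kind, in the IAO basis, at B3LYP-D3(BJ)/def2-SVP. Partner A has given up 0.46 e of charge at the transition state, and partner B has taken up 0.46 e of charge at the transition state. Atom by atom, the sulfur appears as S2 with a charge of 0.14 e at the reactant end of the path and then as S2 with a charge of 0.45 e at the transition state. On the peroxide unit, the outer oxygen appears as O5 with a charge of -0.34 e at the reactant end of the path and then as O5 with a charge of -0.46 e at the transition state. Its neighbour appears as O4 with a charge of -0.16 e at the reactant end of the path and then as O4 with a charge of -0.36 e at the transition state.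

The geometry of the saddle point comes next, beginning with the new link to sulfur. The sulfoxide end of the path has S2-O5 at 1.52 Å at the product end of the path, and the optimised saddle point has S2-O5 at 2.13 Å at the transition state. The forecast of 2.02 Å for S2-O5 is 0.11 Å shorter than the calculated value and counts as a hit. The peroxide link starts as O5-O4 at 1.43 Å at the reactant end of the path and stands at the saddle point as O5-O4 at 1.85 Å at the transition state. The forecast of 1.88 Å for O5-O4 is 0.03 Å longer than the calculated value and counts as a hit. The proton lies on the remaining two bonds of the drawing. O5-H5 at the transition state, 1.01 Å, is shorter than H5-O8, 1.66 Å.

Lengths alone leave open how far each bond has come, and bond orders speak to that. The bond order of H5-O8 at the transition state, 0.14, is smaller than that of S2-O5, 0.46, and the bond order of O5-H5 at the transition state, 0.72, is larger than that of O5-O4, 0.48. Inside the acid fragment the saddle point shows a bond order of 1.32 for O4-C7 at the transition state, beside a bond order of 1.59 for C7-O8. Along the path the bonds change in one stage, and along the path H5-O8 and O5-H5 change together. Set against the full change from one end of the path to the other, S2-O5 stands at 39% of its change in bond order at the transition state, and O5-O4 stands at 50% of its change in bond order. For the proton, H5-O8 stands at 16% of its change in bond order, and O5-H5 stands at 6% of its change in bond order. On average the four forming and breaking bonds stand at 28% of their change in bond order. The blind forecast that the transition state would be central does not hold: the transition state is early. Oxidised sulfur needs a larger basis than def2-SVP. This step's reaction energy is better taken from ωB97M-V/def2-TZVP, which on the same geometries gives -43.1 kcal/mol.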